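`[CH:6]#[N+:9][NH-:4].CNC(=O)[CH:3]=[CH2:7]`

Let us draw the ring of atoms in which the bonds change: C6, N9, N4, C3 and C7, five of them at the saddle point, where the amide carbonyl is turned s-trans to the reacting C7-C3 double bond. Three come from `[CH:6]#[N+:9][NH-:4]`, where C6 is the carbon end, N9 carries the formal positive charge and N4 the formal negative one. The other two are the alkene carbons of `CNC(=O)[CH:3]=[CH2:7]`; C3 bears the methylamide group and C7 is the methylene end.

Now we read off what has to happen on the way to `CNC(=O)[C@@H:3]1[NH:4][N:9]=[CH:6][CH2:7]1`. C6-C7 forms, and N4-C3 forms, two new bonds in the same step. C6-N9, drawn as a triple bond, drops to a double bond. C7-C3, drawn as a double bond, drops to a single bond. The formal charges on N9 and N4 are gone in the product as drawn, and C3 has become a stereocentre next to the amide carbonyl.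

So much for the drawing. What we want to know is this: how high is the saddle point above the two separate molecules, and how does that number depend on the level we ask? Before any energy goes on the board we fix our convention: what follows is electronic energy at B3LYP-D3(BJ)/def2-SVP in the gas phase wherever nothing else is named, with each barrier counted from the separated molecules. All structures, the saddle point and the minima on both sides, were optimised there, and every other level is a single point on those structures.

At the geometry's own level we find a 2.9 kcal/mol barrier in electronic energy above the separated molecules at B3LYP-D3(BJ)/def2-SVP in the gas phase. Across the whole step the same treatment gives a reaction energy of -64.9 kcal/mol in electronic energy between the separate, relaxed molecules of the two sides at B3LYP-D3(BJ)/def2-SVP in the gas phase.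

Next we take the neighbouring name on our list. There the step has a 7.8 kcal/mol barrier in electronic energy above the separated molecules at B3LYP/6-31G(d)//B3LYP-D3(BJ)/def2-SVP in the gas phase. Set against the starting value, going from B3LYP-D3(BJ)/def2-SVP to B3LYP/6-31G(d)//B3LYP-D3(BJ)/def2-SVP, in electronic energy in the gas phase, raises the barrier, counted from the separated molecules, by 4.9 kcal/mol. The energy of reaction comes out as a reaction energy of -61.6 kcal/mol in electronic energy between the separate, relaxed molecules of the two sides at B3LYP/6-31G(d)//B3LYP-D3(BJ)/def2-SVP in the gas phase.

Then we change family, keeping the basis set of the geometry to begin with. Here the calculation finds a 5.5 kcal/mol barrier in electronic energy above the separated molecules at ωB97X-D/def2-SVP//B3LYP-D3(BJ)/def2-SVP in the gas phase. In terms of the shift, going from B3LYP-D3(BJ)/def2-SVP to ωB97X-D/def2-SVP//B3LYP-D3(BJ)/def2-SVP, in electronic energy in the gas phase, raises the barrier, counted from the separated molecules, by 2.6 kcal/mol. For the two sides of the equation we write down a reaction energy of -73.8 kcal/mol in electronic energy between the separate, relaxed molecules of the two sides at ωB97X-D/def2-SVP//B3LYP-D3(BJ)/def2-SVP in the gas phase.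

What does the remaining entry give? We obtain a 5.9 kcal/mol barrier in electronic energy above the separated molecules at ωB97X-D/6-311+G(d,p)//B3LYP-D3(BJ)/def2-SVP in the gas phase, and beside it a reaction energy of -70.7 kcal/mol in electronic energy between the separate, relaxed molecules of the two sides at ωB97X-D/6-311+G(d,p)//B3LYP-D3(BJ)/def2-SVP in the gas phase. For the last line on the board, going from B3LYP-D3(BJ)/def2-SVP to ωB97X-D/6-311+G(d,p)//B3LYP-D3(BJ)/def2-SVP, in electronic energy in the gas phase, raises the barrier, counted from the separated molecules, by 3.0 kcal/mol.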